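Note to self on this one: in `c1ccc([C:9]2=[C:1](c3ncco3)[CH2:8][N:6]=[N:3][CH2:7]2)cc1>>c1ccc([C:9]([C:1](c2ncco2)=[CH2:8])=[CH2:7])cc1.[N:6]#[N:3]`, a phenyl group sits on C9 and an oxazole ring on C1, and these two carbons share the one carbon-carbon double bond of the six-membered ring. The oxazole is joined through its carbon between the ring nitrogen and the ring oxygen. Next to those substituted carbons stand two methylene groups: C7 is bonded to C9 on the phenyl side, and C8 is bonded to C1 on the oxazole side. Each methylene carbon carries one nitrogen, N3 on C7 and N6 on C8, and N3 and N6 are double-bonded to each other. Walking round the ring gives C9, C1, C8, N6, N3, C7 and back to C9, six atoms in all.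

Now compare the two sides of the arrow. One molecule becomes two: the nitrogens leave as a nitrogen molecule, and the four ring carbons stay behind as an open chain, C7, C9, C1, C8. Two bonds break, C8-N6 and C7-N3. No bond forms between atoms that were unbonded in the ring. Within the chain, C8-C1 rises to a double bond and C9-C7 rises to a double bond, then C1-C9 drops to a single bond. The product is a diene with methylene groups at both ends and its two substituents on the inner carbons. Each methylene keeps its two hydrogens, and no hydrogen moves. Neither the phenyl nor the oxazole ring has a bond that changes, and both stay on their carbons, phenyl on C9 and oxazole on C1.

Energies are electronic, at B3LYP-D3(BJ)/def2-SVP; the barrier is counted from the minimum at the reactant end of the path; each number in a solvent rests on single points at the gas-phase geometries and is set against the gas phase; 0.5 kcal/mol or less counts as about the same. For the loss of the nitrogen molecule from the ring, the calculation gives a barrier of 12.4 kcal/mol in the gas phase. For acetonitrile, the conductor-like model raises the barrier by 2.1 kcal/mol; SMD raises it by 3.0 kcal/mol. For toluene, the conductor-like model raises the barrier by 1.2 kcal/mol; SMD raises it by 1.8 kcal/mol. In the conductor-like model the barrier comes out 0.9 kcal/mol higher in acetonitrile than in toluene. By charge is meant the IAO charge. The labelled atoms are the six ring atoms as drawn, C9, C1, C8, N6, N3 and C7: C8-N6 and C7-N3 break, C8-C1 and C9-C7 rise to double bonds, C1-C9 drops to a single bond, and N3-N6 is double in the ring and triple in the nitrogen molecule. The labelled atoms bear about as much charge, whatever its sign, at the transition state as at the reactant end of the path. In every 100 steps computed alike whose labelled atoms bear about as much charge, signs aside, at the transition state, acetonitrile in the conductor-like model lowers the barrier in 51, raises it in 16 and leaves it about the same in 33: this step belongs to the 16 with the higher barrier; in SMD acetonitrile raises this step's barrier.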